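Which bonds have to be made and broken in `COC(=O)[C:5]1=[C:9](c2ccc([N+](=O)[O-])cc2)[CH2:1][N:8]=[N:4][CH2:7]1>>COC(=O)[C:5]([C:9](c1ccc([N+](=O)[O-])cc1)=[CH2:1])=[CH2:7].[N:8]#[N:4]`, and what barrier does this step have?

As drawn, from left to right, this step is a retro-Diels-Alder loss of dinitrogen from a 3,6-dihydropyridazine to a diene.

Two bonds have to break, C1-N8 and C7-N4. No bond has to be made between atoms that stand apart in the reactant, as the four remaining changes all lie between atoms already joined to each other.

Start with the reactant, `COC(=O)[C:5]1=[C:9](c2ccc([N+](=O)[O-])cc2)[CH2:1][N:8]=[N:4][CH2:7]1`. Its six-membered ring runs C5, C9, C1, N8, N4, C7 and back to C5. It holds two double bonds: C9-C5 between two carbons and N4-N8 between two nitrogens. Two methylene carbons link these double bonds on either side of the ring: C1 stands between C9 and N8, and C7 stands between C5 and N4. The two carbon ends of the ring double bond carry different groups. C5 bears the methyl ester group, attached through its carbonyl carbon, and C9 bears a para-nitrophenyl ring. N4 and N8 bear no hydrogen and no substituent, and each is bonded to its two ring neighbours alone.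

Now read across the arrow. Once C1-N8 and C7-N4 are broken, the ring is open and N4-N8 is the triple bond of dinitrogen, `N#N`. In the carbon fragment, C1-C9 rises to a double bond, C5-C7 rises to a double bond, and C9-C5 drops to a single bond. That fragment is the diene `[CH2:7]=[C:5]([C:9](=[CH2:1])c1ccc([N+](=O)[O-])cc1)C(=O)OC`, with C1 and C7 as its two terminal methylene ends. The ester group on C5 and the para-nitrophenyl ring on C9 stand where they stood in the reactant, and every hydrogen stays on its carbon.

Counted from the reactant at its lowest located minimum: electronic energies, gas phase, geometries from B3LYP-D3(BJ)/def2-SVP throughout.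

The barrier of this step: 11.6 kcal/mol at M06-2X/def2-TZVP; 12.4 kcal/mol at ωB97M-V/def2-TZVP; the move, +0.8 kcal/mol.

For that change the class's median is +1.1 kcal/mol over 326 steps computed alike; eight of ten lie between +0.9 kcal/mol and +1.5 kcal/mol; this step lies under the lower end of that span.

For a next step of this class computed alike: add the class's median to the barrier at M06-2X/def2-TZVP and allow for 0.4 kcal/mol: so near the sum came to the barrier at ωB97M-V/def2-TZVP in eight of ten or more of these steps.

For this step the sum is 12.7 kcal/mol and the barrier at ωB97M-V/def2-TZVP 12.4 kcal/mol: 0.3 kcal/mol apart, within the allowance.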